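`[CH2:4]=[NH+:1][CH2-:6].C[C:7](C)=[CH:8]OC(F)(F)F`

The ring in which the bonds change holds five atoms, C4, N1, C6, C8 and C7, labelled in `[CH2:4]=[NH+:1][CH2-:6].C[C:7](C)=[CH:8]OC(F)(F)F>>C[C:7]1(C)[CH2:4][NH:1][CH2:6][C@H:8]1OC(F)(F)F`. As drawn, from left to right, this step is a 1,3-dipolar cycloaddition of an azomethine ylide to an alkene. C4 and C6 are the two methylene ends of the dipole, with N1 between them; N1 carries the formal positive charge and C6 the formal negative one. On the alkene, C7 bears two methyl groups and C8 bears the trifluoromethoxy group. The new bonds are C4-C7 and C6-C8, while C4-N1 and C7-C8 each drop to a single bond. The transition state is exo, with the trifluoromethoxy group as the reference.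

How high is the barrier of this one saddle point? Does a single number answer that, or does the answer depend on what is counted and from where? What follows is electronic energy at ωB97M-V/def2-TZVP on geometries from B3LYP-D3(BJ)/def2-SVP in the gas phase, with each barrier counted from the separated molecules, wherever nothing else is named. On that footing the step has a 1.9 kcal/mol barrier at ωB97M-V/def2-TZVP//B3LYP-D3(BJ)/def2-SVP in the gas phase, in electronic energy, above the separated molecules. Another starting point serves equally well, and from it the same saddle point shows a 6.5 kcal/mol barrier at ωB97M-V/def2-TZVP//B3LYP-D3(BJ)/def2-SVP in the gas phase, in electronic energy, above the complex of the two partners.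

Now the kind of energy, taken one term at a time. Zero-point energy comes in first, and the step then has a 3.7 kcal/mol barrier at ωB97M-V/def2-TZVP//B3LYP-D3(BJ)/def2-SVP in the gas phase, in electronic energy with zero-point energy, above the separated molecules. Going from electronic energy to electronic energy with zero-point energy at B3LYP-D3(BJ)/def2-SVP in the gas phase raises the barrier, counted from the separated molecules, by 1.8 kcal/mol.

The enthalpy of activation is the heat that must be taken up at constant pressure to bring the starting molecules to the transition state. For this step the calculation places a 2.9 kcal/mol barrier at ωB97M-V/def2-TZVP//B3LYP-D3(BJ)/def2-SVP in the gas phase, in enthalpy, above the separated molecules. Going from electronic energy to enthalpy at B3LYP-D3(BJ)/def2-SVP in the gas phase moves the barrier, counted from the separated molecules, by 1.0 kcal/mol: the two values count as about the same.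

What happens at the next term, free energy? The answer is a 16.1 kcal/mol barrier at ωB97M-V/def2-TZVP//B3LYP-D3(BJ)/def2-SVP in the gas phase, in free energy (harmonic, 1 atm), above the separated molecules. Going from electronic energy to free energy (harmonic, 1 atm) at B3LYP-D3(BJ)/def2-SVP in the gas phase raises the barrier, counted from the separated molecules, by 14.2 kcal/mol.

The treatment of the low modes is a further choice, and it yields a 16.4 kcal/mol barrier at ωB97M-V/def2-TZVP//B3LYP-D3(BJ)/def2-SVP in the gas phase, in free energy (low modes after Grimme, 1 atm), above the separated molecules.

The standard state remains. With the harmonic treatment, the step comes out with a 14.2 kcal/mol barrier at ωB97M-V/def2-TZVP//B3LYP-D3(BJ)/def2-SVP in the gas phase, in free energy (harmonic, 1 M), above the separated molecules. Going from electronic energy to free energy (harmonic, 1 M) at B3LYP-D3(BJ)/def2-SVP in the gas phase raises the barrier, counted from the separated molecules, by 12.3 kcal/mol. With the low modes treated as before, the saddle point has a 14.5 kcal/mol barrier at ωB97M-V/def2-TZVP//B3LYP-D3(BJ)/def2-SVP in the gas phase, in free energy (low modes after Grimme, 1 M), above the separated molecules.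

Where does the step lead? In `C[C:7]1(C)[CH2:4][NH:1][CH2:6][C@H:8]1OC(F)(F)F`, the five atoms are joined in a saturated ring, with N1 between two methylene carbons and C8 still bearing the trifluoromethoxy group. The ring closure has a reaction energy of -67.8 kcal/mol at ωB97M-V/def2-TZVP//B3LYP-D3(BJ)/def2-SVP in the gas phase, in electronic energy, between the minima at the two ends of the path. The same closure has a reaction energy of -58.9 kcal/mol at B3LYP-D3(BJ)/def2-SVP in the gas phase, in electronic energy, between the minima at the two ends of the path.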